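`O=[S:4]1(=O)[CH2:7][C:6](F)=[CH:9][C@H:1]1c1ccccc1`

A phenyl group sits on C1 and a fluorine atom on C6 in the reaction as drawn: `O=[S:4]1(=O)[CH2:7][C:6](F)=[CH:9][C@H:1]1c1ccccc1>>O=[S:4]=O.F[C:6](=[CH2:7])/[CH:9]=[CH:1]\c1ccccc1`. As drawn, from left to right, this step is a cheletropic loss of sulfur dioxide from a 3-sulfolene to a diene.

The reactant is a five-membered ring of S4, C7, C6, C9 and C1. S4 is a sulfone sulfur: it bears two doubly bonded oxygen atoms, and its two remaining bonds run to the ring carbons C7 and C1. C7 is a methylene carbon with two hydrogens and no other substituent. C1 is a stereocentre bearing one hydrogen and the phenyl group. The one ring double bond lies between C6 and C9, with the fluorine on C6 and a hydrogen on C9. The fluorine thus stands on the alkene carbon bonded to C7, and the phenyl group on the saturated carbon bonded to C9. Two bonds break: C7-S4 and C1-S4. The sulfur atom keeps both its oxygen atoms and departs as sulfur dioxide, a separate molecule. Among the carbon atoms, C7-C6 rises to a double bond, C9-C1 rises to a double bond, and C6-C9 drops to a single bond. The new open-chain diene has a terminal methylene at C7, the fluorine on C6, and a hydrogen and the phenyl group at C1, where the stereocentre is gone; as drawn, the phenyl group and C6 lie on the same side of the C9-C1 double bond.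

Gas phase, electronic energies, barriers from the reactant at its lowest located minimum; the geometries come from B3LYP-D3(BJ)/def2-SVP. 18.4 kcal/mol at B3LYP/def2-SVP, 17.7 kcal/mol at B3LYP-D3(BJ)/def2-SVP: this step's barrier moves by -0.7 kcal/mol between the two. Among the 477 steps of its class computed alike the median move is 0.0 kcal/mol; between -1.0 kcal/mol and +1.1 kcal/mol lie eight of ten: this step lies inside that span. Between B3LYP/def2-SVP and B3LYP-D3(BJ)/def2-SVP the class's median move is small, 0.0 kcal/mol: on a next step of this class computed alike it is the allowance that counts: 1.1 kcal/mol around the barrier at B3LYP/def2-SVP with the median added, as in eight of ten or more of these steps. On this step itself 18.4 kcal/mol with the median added gives 18.4 kcal/mol, 0.7 kcal/mol from the 17.7 kcal/mol at B3LYP-D3(BJ)/def2-SVP: within that allowance. This step's barrier is better taken from ωB97M-V/def2-TZVP, which on the same geometries gives 32.8 kcal/mol.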